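As drawn in `CC(=O)[N-:2]/[N+:1](C)=[N:4]/C(F)(F)F.Br[C:3]#[CH:9]>>CC(=O)[N:2]1[N:1](C)[N:4](C(F)(F)F)[C:3](Br)=[CH:9]1`, the acetyl group sits on N2, which carries the formal negative charge; N1, next to it, carries the formal positive charge and a methyl group; and N4, joined to N1 by a double bond, bears a trifluoromethyl group. In the other partner, C3 bears bromine and C9 bears hydrogen, with a triple bond between them. The step drawn here, read from left to right, is a 1,3-dipolar cycloaddition of an azimine to an alkyne. The azimine `CC(=O)[N-:2]/[N+:1](C)=[N:4]/C(F)(F)F` is an open chain of three nitrogen atoms in the sequence N2, N1, N4, and the alkyne `[CH:9]#[C:3]Br` is bromoethyne. The product `CC(=O)[N:2]1[CH:9]=[C:3](Br)[N:4](C(F)(F)F)[N:1]1C` is one molecule holding every atom of both partners: a five-membered ring of three nitrogen atoms and two carbon atoms, with no formal charge on any atom. Two bonds form. The new bond N4-C3 joins the nitrogen bearing the trifluoromethyl group to the carbon bearing bromine, and the new bond N2-C9 joins the nitrogen bearing the acetyl group to the carbon bearing hydrogen. N4-N1, double in the azimine, drops to a single bond. C3-C9, triple in the alkyne, is a double bond in the product. No bond is gone outright: no pair of atoms bonded in the reactants stands apart in the product. Both levels are run on one set of geometries, from B3LYP-D3(BJ)/def2-SVP; electronic energies in the gas phase are used throughout; each reaction energy is taken between the separate, relaxed molecules of the two sides. This step's reaction energy reads -69.5 kcal/mol at B3LYP-D3(BJ)/def2-SVP and -60.9 kcal/mol at B3LYP-D3(BJ)/def2-TZVP: a shift of +8.6 kcal/mol. Over 413 counted steps of this class, shifts run from +7.8 kcal/mol to +11.4 kcal/mol in eight cases of ten, with a median of +9.5 kcal/mol; among those counted, this step lies inside that span. Given a further step of the class, add 9.5 kcal/mol to its reaction energy at B3LYP-D3(BJ)/def2-SVP to estimate the one at B3LYP-D3(BJ)/def2-TZVP; 1.9 kcal/mol is the margin, that span's farthest reach from its median; the margin is on the shift between the two levels alone, not on how accurate either level is. Applied to this step, the rule turns -69.5 kcal/mol into -60.0 kcal/mol (plus 9.5 kcal/mol), against -60.9 kcal/mol at B3LYP-D3(BJ)/def2-TZVP; the difference, 0.9 kcal/mol, is inside the margin.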